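The drawing in front of me: `c1(c([C@H]2c3c(cccc3)[C@@H]3[C@H]2CCC[N:5]3CCC[CH2:9][Br:8])cccc1)C>>C1CC[C@@H]2[C@H]([N+:5]31CCC[CH2:9]3)c1ccccc1[C@@H]2c1ccccc1C.[Br-:8]`. The drawing shows a cyclisation in which an amine expels bromide from its own chain. The forecaster thought about the charge separation that would develop in the gas phase. It reasoned that only the attraction between the ammonium and bromide ends would stabilise that separation. The forecaster expected a strongly polar and fairly late transition state. It expected C9-Br8 to stretch before the charges were compensated. I commit to that line and go on to the barrier.

The forecaster thought bromide a good leaving group and C9 an unhindered primary carbon. It judged that both would help. The forecaster argued against this that N5 would be a hindered tertiary amine. It assumed that the short tether would keep N5, C9 and the bromine from a linear arrangement. It expected that to add some cost. It expected the large polarisable framework to offer some stabilisation. The forecaster reasoned that the tether would remove the association cost of the intermolecular case. It reasoned that N5-C9 should be longer than the final bond but well developed, because the transition state should be late. The forecaster concluded with one figure for the barrier and one length for each changing bond.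

Now I read the drawing for myself. N5 carries a chain of four carbons. C9 stands at its tip and bears Br8. N5-C9 forms and C9-Br8 breaks. In the product the new ring has five atoms and N5 bears a positive formal charge. Bromide is the second product.

Now the calculation. Energies and structures rest on a neural network potential, OrbMol v2. Gas-phase free energy (Grimme's treatment of low modes, at 298 K and 1 atm) is meant, measured from the path's first minimum.

How high is the step? This ring closure has a barrier of 25.8 kcal/mol. The blind forecast of 24.0 kcal/mol for the barrier lies 1.8 kcal/mol under the calculated value. I note the balance between the two sides and move on. Next comes a reaction energy of 6.9 kcal/mol, from one end of the path to the other, where the products lie together as an ion pair. The path started from a single initial conformer.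

How far has each bond come at the saddle point? Wiberg bond orders were computed with GFN2-xTB. The transition state shows a bond order of 0.33 for N5-C9 at the transition state and a bond order of 0.56 for C9-Br8. By these bond orders, the saddle lies earlier than the fairly late one that the forecaster expected.

Now the lengths, one bond at a time. I take the breaking bond and write down two numbers. The calculation shows a C9-Br8 length of 1.95 Å at the path's start and C9-Br8 measuring 2.48 Å at the saddle. The forecast of 2.60 Å for C9-Br8 is 0.12 Å longer than the calculated value.

One bond remains, the new one. The optimised structures pair N5-C9 measuring 1.51 Å at the product end with N5-C9 of length 2.03 Å at the saddle. The forecast of 2.05 Å for N5-C9 is 0.02 Å longer than the calculated value. The potential imitates ωB97M-V with def2-TZVPD. The uphill reaction energy belongs to the gas phase. A polar solvent stabilises the ammonium and bromide ions, and there such a ring closure runs downhill.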